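Notes to self on the four-ring closure of `C/[CH:2]=[CH:4]\N` with `C[N:7]=[C:5]=O`, giving `C[C@H]1[C@@H](N)C(=O)N1C`. The forecaster thought straight away of a four-centre ring closure with an awkward pairing of ends. It reasoned that the amino group would push electron density onto the carbon remote from it. To the forecaster the remote carbon should therefore be the nucleophilic end of the alkene, and the amino-bearing carbon should be the end that puts up with positive charge. The forecaster argued that here the electrophilic carbon of the other molecule would have to join the amino-bearing carbon, while the weakly nucleophilic nitrogen would have to join the remote carbon. With neither pairing suited in polarity, the forecaster expected that the path would find nothing charge-separated to lean on. The forecaster concluded that the climb would cost more than for the opposite orientation.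

On the geometry, the forecaster reasoned that the carbon-carbon contact should be tighter, since the cumulated carbon would be the strongest electrophile present. It thought that the nitrogen-carbon contact should trail, and that the methyl group on the remote carbon would delay it further. With both bonds partly made, the ring still open and the cumulated unit only partly rehybridised, the forecaster expected a transition state in the middle of the path.

Now the bookkeeping from the drawn structures. Names for later: partner A is `C/[CH:2]=[CH:4]\N`, which bears C2 and C4, and partner B is `C[N:7]=[C:5]=O`, which bears C5 and N7. C5-C4 forms and N7-C2 forms, so a ring of four atoms closes. The amino group sits on C4 and a methyl group on C2. N7 carries its own methyl group, and C5 keeps its oxygen as the ring carbonyl.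

Geometry of the saddle point comes next. For the carbon-carbon contact the calculation gives a C5-C4 distance of 1.68 Å at the transition state. On that length: the forecast of 2.05 Å for C5-C4 is 0.37 Å longer than the calculated value. For reference, the ring ends up with a C5-C4 distance of 1.55 Å at the product end of the path. For the other contact the calculation gives an N7-C2 distance of 2.35 Å at the transition state. On that length: the forecast of 2.30 Å for N7-C2 is 0.05 Å shorter than the calculated value and counts as a hit. The finished ring has an N7-C2 distance of 1.47 Å at the product end of the path.

How high is the climb? Convention to remember: energies are given in electronic energy at ωB97M-V/def2-TZVP//B3LYP-D3(BJ)/def2-SVP in the gas phase, unless something else is named, and a barrier is counted from the complex of the two partners. The calculation gives a barrier of 42.3 kcal/mol in electronic energy above the complex of the two partners at ωB97M-V/def2-TZVP//B3LYP-D3(BJ)/def2-SVP in the gas phase. On the barrier: the blind forecast of 31.0 kcal/mol for the barrier in electronic energy above the complex of the two partners at ωB97M-V/def2-TZVP//B3LYP-D3(BJ)/def2-SVP in the gas phase lies 11.3 kcal/mol under the calculated value. The calculation also gives a reaction energy of -10.0 kcal/mol in electronic energy between the minima at the two ends of the path at ωB97M-V/def2-TZVP//B3LYP-D3(BJ)/def2-SVP in the gas phase.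

How far have the bonds come at the top? Another convention: charges are IAO charges and bond orders are Wiberg bond orders in the IAO basis, at B3LYP-D3(BJ)/def2-SVP. By the calculation, C5-C4 has made 75% of its change in bond order at the transition state, and N7-C2 has made 27% of its change in bond order. The calculation also finds that on average the two forming bonds stand at 51% of their change in bond order. Charge moves between the molecules as well: by the calculation, partner A has given up 0.39 e of charge at the transition state. On where the transition state sits: the blind forecast that the transition state would be central holds: the transition state is central.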